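Look at the two molecules as drawn before you think about any energy. The diene `Br/[CH:1]=[CH:6]/[CH:2]=[CH2:7]` carries a bromine atom on C1, at one end of its four-carbon chain, while the other end, C7, is a plain methylene group. The alkene `NC(=O)[CH:4]=[CH2:8]` has a primary amide group on C4, and C8 is its methylene end. What has to happen to reach `NC(=O)[C@@H:4]1[C@@H:1](Br)[CH:6]=[CH:2][CH2:7][CH2:8]1`? Two bonds form: C7-C8 forms between the two methylene ends, and C1-C4 forms between the carbon that bears bromine and the carbon that bears the amide group. Within the diene, C7-C2 drops to a single bond, C6-C1 drops to a single bond, and C2-C6 rises to a double bond. In the alkene, C8-C4 drops to a single bond. The product is a cyclohexene with bromine and amide on neighbouring ring carbons.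

At the saddle point the reacting atoms form a ring of six atoms, the diene is s-cis, and the approach is exo. Now you need an energy, and you need to know what kind. Take this as the convention: what follows is electronic energy at B3LYP-D3(BJ)/def2-SVP in the gas phase wherever nothing else is named, with each barrier counted from the separated molecules.

How high is the barrier at the geometry's own level, and what do single points at the other levels give for it? In the calculation, on the geometries optimised at B3LYP-D3(BJ)/def2-SVP, the saddle point's and those of the minima on both sides, the barrier in electronic energy above the separated molecules in the gas phase comes to 8.4 kcal/mol at B3LYP-D3(BJ)/def2-SVP, 7.8 kcal/mol at B3LYP-D3(BJ)/6-31G(d) and 6.7 kcal/mol at PBE0-D3(BJ)/def2-SVP. What does the step release at the geometry's own level? The computed result is a reaction energy in electronic energy between the separate, relaxed molecules of the two sides at B3LYP-D3(BJ)/def2-SVP in the gas phase that comes to -48.9 kcal/mol.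

Take the other basis set next, with its shift. Here in electronic energy in the gas phase, the change from B3LYP-D3(BJ)/def2-SVP to B3LYP-D3(BJ)/6-31G(d)//B3LYP-D3(BJ)/def2-SVP moves the barrier, counted from the separated molecules, by 0.6 kcal/mol, which counts as about the same. For the products you get a reaction energy in electronic energy between the separate, relaxed molecules of the two sides at B3LYP-D3(BJ)/6-31G(d)//B3LYP-D3(BJ)/def2-SVP in the gas phase that comes to -49.8 kcal/mol.

Then turn to the remaining level. Its single points yield a reaction energy in electronic energy between the separate, relaxed molecules of the two sides at PBE0-D3(BJ)/def2-SVP//B3LYP-D3(BJ)/def2-SVP in the gas phase that comes to -58.3 kcal/mol. And which way does its shift in the barrier go? You find that in electronic energy in the gas phase, the change from B3LYP-D3(BJ)/def2-SVP to PBE0-D3(BJ)/def2-SVP//B3LYP-D3(BJ)/def2-SVP lowers the barrier, counted from the separated molecules, by 1.7 kcal/mol. Outside that comparison, ωB97M-V/def2-TZVP, which benchmarks usually find more accurate, gives this step a barrier of 15.5 kcal/mol and a reaction energy of -49.6 kcal/mol on the same geometries.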